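In `C=[CH:4]/[N:3]=[N:5]/N` the carbon C4 belongs to a vinyl group: it is doubly bonded to a terminal methylene carbon, carries the hydrogen H4, and is singly bonded to the nitrogen N3. N3 is drawn with a double bond to N5, and N5 bears the terminal amino group. In `C=[C-:4][NH:3][N:5]=[NH2+]` the hydrogen sits on N3, N3-N5 has dropped to a single bond, C4 is drawn with a negative formal charge, and the positive formal charge stands on the terminal nitrogen, now doubly bonded to N5.

Which bonds must change? C4-H4 breaks and N3-H4 forms. C4 and N3 are direct neighbours, so the hydrogen moves from one atom to the adjacent one, and C4, N3 and H4 make up a ring of three atoms at the transition state. N5 lies outside that ring.

What would one expect from the structures alone? The forecaster reasoned that the separated charges of the product would set it high in energy, so that the transition state should look like the product. It thought that the tight bridge across two adjacent atoms would be costly in its own right, and that this cost would come on top of the energy of the product. The forecaster argued that the bond from carbon to hydrogen would have to stretch ahead of any grip of the nitrogen on the hydrogen. It expected a single saddle point with no intermediate on the way.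

Two conventions are needed to follow the path. For the energies, the level is B3LYP-D3(BJ)/def2-SVP in the gas phase and the energies are given in electronic energy, unless something else is named; a barrier is counted from the minimum at the reactant end of the path. For the bonds, bond orders are Wiberg bond orders in the IAO basis and charges are IAO charges.

Where does the hydrogen stand on the reactant side of the path? The distances from H4 to its two partners are the thing to look at: at 23% of the stretch of the path in which the bonds change the electronic energy at B3LYP-D3(BJ)/def2-SVP in the gas phase is 58.1 kcal/mol above the minimum at the reactant end of the path, with N3-H4 at 1.48 Å (bond order 0.10), C4-H4 at 1.23 Å (0.78).

How high is the top? The path passes over a barrier of 85.3 kcal/mol in electronic energy above the minimum at the reactant end of the path at B3LYP-D3(BJ)/def2-SVP in the gas phase, and a single-point energy on the same geometry yields a barrier of 89.8 kcal/mol in electronic energy above the minimum at the reactant end of the path at ωB97M-V/def2-TZVP//B3LYP-D3(BJ)/def2-SVP in the gas phase. On the height, the blind forecast of 66.0 kcal/mol for the barrier in electronic energy above the minimum at the reactant end of the path at B3LYP-D3(BJ)/def2-SVP in the gas phase lies 19.3 kcal/mol under the calculated value.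

Where along the path is this top found? In the calculation the transition state comes at 65% of the stretch of the path in which the bonds change. The blind forecast that the transition state would be late holds: judged by how far the bond changes have come, the transition state is late.

How do the two bonds to H4 compare in their progress? For the breaking bond, C4-H4 reaches half of its change at 54% of the stretch of the path in which the bonds change, and for the forming one, N3-H4 reaches half of its change at 56% of that stretch. At the top itself C4-H4 and N3-H4 are about equally far along at the transition state. As to the sequence, the blind forecast that C4-H4 would change before N3-H4 along the path stays open: the calculation does not settle it.

Does the path show any further division? Regarding its shape, the forecast that the path would run in one stage holds: the path has a single stage.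

What remains is the product side, where the same two distances and the energy are again what to look at: at 98% of the stretch of the path in which the bonds change the electronic energy at B3LYP-D3(BJ)/def2-SVP in the gas phase is 74.3 kcal/mol above the minimum at the reactant end of the path, with N3-H4 at 1.07 Å (bond order 0.78), C4-H4 at 1.69 Å (0.07).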